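`Clc1ccc([CH:6]=[N+:9]=[N-:3])cc1.COC(=O)C[C:2]#[CH:5]`

The ring in which the bonds change has five atoms: C6, N9 and N3 from the diazo compound, C5 and C2 from the alkyne. The reaction as drawn is `Clc1ccc([CH:6]=[N+:9]=[N-:3])cc1.COC(=O)C[C:2]#[CH:5]>>COC(=O)C[C:2]1=[CH:5][C@@H:6](c2ccc(Cl)cc2)[N:9]=[N:3]1`. The step drawn here, read from left to right, is a 1,3-dipolar cycloaddition of a diazo compound to an alkyne.

On the left stand two molecules. In `[N-:3]=[N+:9]=[CH:6]c1ccc(Cl)cc1`, C6 carries a hydrogen and the chlorophenyl ring and is joined to N9, and N9 is joined to the terminal N3. In `[CH:5]#[C:2]CC(=O)OC`, the two alkyne carbons differ: C5 bears a hydrogen, while C2 bears the methylene group that links it to the methyl ester.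

The drawing joins these atoms in one particular way. Two bonds form, C6-C5 and N3-C2. C6-N9 drops to a single bond. C5-C2, a triple bond in the alkyne, is drawn double in the ring. In `COC(=O)C[C:2]1=[CH:5][C@@H:6](c2ccc(Cl)cc2)[N:9]=[N:3]1`, C6 is drawn with a defined configuration and keeps its hydrogen and its chlorophenyl ring, C5 keeps its hydrogen, and C2 keeps the side chain with the ester group.

The drawing fixes which atoms end up joined. It leaves open where the transition state stands and what energies belong to the step. The path has a single stage. Unless something else is named, barriers are counted from the complex of the two partners and given in electronic energy, in the gas phase, at B3LYP-D3(BJ)/def2-SVP. Bond orders are Wiberg bond orders in the IAO basis.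

The atoms to watch are C5 and C2 of the alkyne; in the calculation, at 2% of the stretch of the path in which the bonds change, the electronic energy at B3LYP-D3(BJ)/def2-SVP in the gas phase is 10.5 kcal/mol above the complex of the two partners, with C6-C5 at 2.57 Å (bond order 0.06), N3-C2 at 2.59 Å (0.05).

Where does the transition state lie? The transition state comes at 32% of the stretch of the path in which the bonds change.

How far have the two forming bonds moved at that structure? The two forming bonds have made 28% of their change in bond order at the transition state, on average: by that measure (under 40% early, over 60% late) it is early; where it lies on the way, in per cent of the stretch, is another measure.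

How high is the barrier? The climb to the saddle point comes out as a 19.1 kcal/mol barrier in electronic energy above the complex of the two partners at B3LYP-D3(BJ)/def2-SVP in the gas phase. Beside it stands a 20.6 kcal/mol barrier in electronic energy above the complex of the two partners at ωB97M-V/def2-TZVP//B3LYP-D3(BJ)/def2-SVP in the gas phase.

The atoms to read next are C6 and N3, the two ends of the diazo unit; along the computed path, at 76% of the stretch of the path in which the bonds change, the electronic energy at B3LYP-D3(BJ)/def2-SVP in the gas phase is 13.0 kcal/mol below the complex of the two partners, with C6-C5 at 1.70 Å (bond order 0.89), N3-C2 at 1.83 Å (0.77).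

From the point at 76% of that stretch the energy has 30.0 kcal/mol yet to fall to the minimum at the product end of the path. For the step as a whole, the calculation has a -43.0 kcal/mol reaction energy in electronic energy between the minima at the two ends of the path at B3LYP-D3(BJ)/def2-SVP in the gas phase.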